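Notes to self on the ring closure of `CC(/C=C\N)=C(N)N` to `CC1=CC(N)C1(N)N`. On seeing the structures, the forecaster thought of a thermal four-electron electrocyclic closure. It pictured the two termini of the open diene rotating toward one another in a conrotatory sense.

What the drawing says, before any guessing. With labels the reaction is `C[C:2](=[C:6](N)N)/[CH:3]=[CH:7]\N>>C[C:2]1=[CH:3][CH:7](N)[C:6]1(N)N`. C6 carries two amino groups and is double bonded to C2, which also holds the methyl group. C7 carries one amino group and is double bonded to C3. C6-C7 forms, and the four reacting atoms end up as a four-membered ring. C6-C2 drops to a single bond. C2-C3 rises to a double bond. C3-C7 drops to a single bond. Nothing else in the molecule changes its connections.

Now the forecaster's chain of thought on the barrier. The forecaster reasoned that turning an open conjugated diene into a small ring should cost energy, and that the barrier should therefore be high. The forecaster argued that the amino groups on both termini would make the terminal carbons easier to pyramidalize, so it expected a barrier somewhat under that of an unsubstituted diene. The forecaster held that the loss of conjugation between the nitrogen lone pairs and the diene would work the other way.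

On the look of the saddle point, the forecaster reasoned that an energy-consuming step should have a transition state close to the product in character, with the termini already rotated. It expected the forming C6-C7 distance to be correspondingly short, since it thought the amino-bearing termini would carry the closure further along.

Then the geometry from the calculation. The saddle point shows C6-C7 at 2.21 Å at the transition state, and the vibration along the path appears as a single imaginary frequency of 482i cm-1. For reference, the closed ring has C6-C7 at 1.61 Å at the product end of the path. About the course of the path, the path has a single stage.

How far along are the four bonds? One convention to fix for later reading: the charges are IAO charges and the bond orders are of Wiberg's kind, in the IAO basis, at B3LYP-D3(BJ)/def2-SVP. The calculation gives C6-C7 with a bond order of 0.42 at the transition state and C6-C2 with a bond order of 1.17. The other two ring bonds come out as C2-C3 with a bond order of 1.55 and C3-C7 with a bond order of 1.29. As a share of the way, C6-C7 stands at 45% of its change in bond order.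

Charges on the two termini, to see what the bonding carbons carry. The calculation gives C6 with a charge of 0.19 e at the reactant end of the path and C7 with a charge of -0.05 e. At the saddle point it gives C6 with a charge of 0.22 e at the transition state and C7 with a charge of -0.09 e.

Energies come next, and the convention needs writing down once: unless something else is named, an energy here is an electronic energy at ωB97M-V/def2-TZVP on geometries from B3LYP-D3(BJ)/def2-SVP in the gas phase, and a barrier is counted from the minimum at the reactant end of the path. For the climb the calculation gives a barrier of 53.6 kcal/mol in electronic energy above the minimum at the reactant end of the path at ωB97M-V/def2-TZVP//B3LYP-D3(BJ)/def2-SVP in the gas phase. For the whole step it gives a reaction energy of 14.2 kcal/mol in electronic energy between the minima at the two ends of the path at ωB97M-V/def2-TZVP//B3LYP-D3(BJ)/def2-SVP in the gas phase.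

Now the guesses, item by item. On the height of the climb: the blind forecast of 37.0 kcal/mol for the barrier in electronic energy above the minimum at the reactant end of the path at ωB97M-V/def2-TZVP//B3LYP-D3(BJ)/def2-SVP in the gas phase came out 16.6 kcal/mol too low. On the forming bond: the blind forecast of 2.10 Å for C6-C7 at the transition state came out 0.11 Å too short, which counts as a hit. On where the saddle point sits along the path: the blind forecast that the transition state would be late does not hold: the transition state is central.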